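Let us start with the drawn structures on the board: `c1ccc(Nc2c(C(Nc3ccc(C(F)(F)F)cc3)=O)c(n([c:6](=[O:2])[nH:5]2)O)=O)cc1.C[OH:8]>>FC(c1ccc(NC(c2c(n([c:6]([OH:2])[n:5]c2Nc2ccccc2)O)=O)=O)cc1)(F)F.C[OH:8]`. On the left, in the substrate, N5 carries H5 and is bonded to C6, and C6 carries the carbonyl oxygen O2. The methanol brings O8 with H8 on it. On the right, the former H8 sits on O2, the former H5 sits on O8, and N5 carries no hydrogen. So O2-H8 and H5-O8 form, and N5-H5 and H8-O8 break.

The step is a proton shift from a nitrogen to the oxygen of the carbonyl group beside it, with methanol carrying the proton.

Before we look at any number, let us hear the blind forecast. The forecaster was shown the drawings, the bonds that change, the method and the questions, and no number. The forecaster pictured the methanol bridging N5 and O2 in one cyclic arrangement. It expected a single concerted shift of both protons. The forecaster reasoned that the bridge would ease the cost of a direct shift. It argued that the hydroxy group on the other ring nitrogen and the acyl substituent would make the proton on N5 relatively acidic. The forecaster thought those same surroundings would make O2 a modest base. The anilino group beside N5 should ease the shift slightly. The forecaster assumed that zero-point loss in the two stretching modes should bring the free energy barrier below the electronic one. It expected entropy to cost little. It expected both protons to be in flight at the transition state, because neither methoxide nor protonated methanol should be favourable as a separate intermediate. It expected H8 to lie nearer O2, with H8-O8 stretched. H5 should sit about equally between N5 and O8.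

Now we turn to the calculation.

Behind structures and energies stands the neural network potential OrbMol v2. The potential approximates ωB97M-V with def2-TZVPD. The electronic energies were corrected by a small network taught on related steps at the potential's target DFT level.

From here on, counting starts at the complex of the two partners, with gas-phase free energy (298 K and 1 atm, Grimme's treatment of low modes). Across the step the calculation shows an 8.2 kcal/mol reaction energy, between the path's two minima, where the products stay together as one complex. The climb comes out as a 13.8 kcal/mol barrier; the blind forecast of 16.0 kcal/mol for the barrier proved 2.2 kcal/mol too high. The barrier counts from a single conformer and arrangement of the partners, and a lower one may exist.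

Next we want the geometry. For the two bonds that break, the computation gives N5-H5 measuring 1.03 Å at the reactant end of the path and H8-O8 at 0.97 Å at the path's reactant end. For the two that form, the optimised structures have O2-H8 at 1.01 Å at the path's product end and H5-O8 at 0.97 Å at the path's end.

Now the saddle point, and a word on our measure: the Wiberg bond orders are those of GFN2-xTB. Around N5 and O2 the computed structure has an N5-H5 separation of 1.52 Å at the saddle and O2-H8 at 1.39 Å at the saddle. These two bonds carry a bond order of 0.19 for N5-H5 and a bond order of 0.25 for O2-H8. The carbonyl group shows a bond order of 1.34 for C6-O2.

That leaves O8, the atom that trades one proton for the other. Its two bonds show a bond order of 0.65 for H5-O8 and a bond order of 0.57 for H8-O8. The computed geometry has an H5-O8 distance of 1.07 Å at the transition state. The forecast of 1.22 Å for H5-O8 ended up 0.15 Å too long. H5 sits nearer O8 than N5, rather than about equally between them as forecast. For the bond that breaks at this oxygen, we read H8-O8 at 1.09 Å in the transition structure, and the guess of 1.24 Å for H8-O8 turned out 0.15 Å too long. H8 is still nearer O8, so the guess that it would lie nearer O2 did not hold. The drawing leaves out a hydrogen bond from a hydroxyl hydrogen that stays on its atom to O2, present at all three points. The correction enters the electronic energy only, and the thermal terms are the potential's own.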